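`N#C[C:2]1(C#N)[CH2:4][N:7]1c1ccc(-c2ccco2)cc1`

Two cyano groups sit on C2, two hydrogens on C4 and an aryl group on N7 in the reaction as drawn, `N#C[C:2]1(C#N)[CH2:4][N:7]1c1ccc(-c2ccco2)cc1>>N#C[C-:2](C#N)[N+:7](c1ccc(-c2ccco2)cc1)=[CH2:4]`. The reactant is a neutral three-membered ring of C2, C4 and N7, each of the three atoms bonded to the other two. C2 is a ring carbon without hydrogen: besides its two ring neighbours it carries the carbons of the two cyano groups. C4 is the methylene carbon of the ring. N7 also bears no hydrogen: its three bonds go to C2, C4 and one carbon of a phenyl ring. That phenyl ring carries, at the position para to N7, a furan ring, attached through the furan carbon next to the furan oxygen. In the step, C2-C4 breaks and the three-membered ring opens. N7-C4 rises to a double bond, which leaves C4 as a methylene end on N7. In the product, N7 bears a formal positive charge and C2 a formal negative charge, and the reactant has neither. The numbers of 49 reactions of our own computing, each, as drawn, a ring opening of an aziridine to an azomethine ylide, stand together on a card (a summary in numbers, counted over reactions of one class) of this reaction's class; these reactions all start from an aziridine-2,2-dicarbonitrile with an aryl or hetaryl group on nitrogen. A barrier counts from the minimum at the reactant end of the path; all energies are electronic, at ωB97M-V/def2-TZVP//B3LYP-D3(BJ)/def2-SVP in the gas phase. On the card the middle eight tenths of the barriers run from 32.1 kcal/mol to 33.5 kcal/mol, around a median of 32.6 kcal/mol. As an estimate for a member left out, the median of the others has a mean absolute error of 0.6 kcal/mol; for 98% of the members it lies within two kcal/mol. For this reaction the estimate, the median of the other members, is 32.6 kcal/mol. The calculation on this reaction itself puts the barrier at 32.1 kcal/mol. This barrier lies at the lower edge of the span in which eight of ten of the card's barriers lie, within 0.1 kcal/mol of that end. The estimate came out 0.5 kcal/mol too high, a miss about as large as the card's mean error of 0.6 kcal/mol. At the saddle point, C2-C4 measures 2.00 Å to 2.02 Å in eight of ten of the card's reactions, 2.01 Å by the card's estimate and 2.00 Å in the calculation.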